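The step is drawn as `C1=C[C@@H](CC(=O)N[C@@H:4]2CCOC2=O)CC1.c12c(cccc2)C([N:6](C1=O)[O:5])=O>>[C:4]1(NC(=O)C[C@H]2CCC=C2)C(=O)OCC1.O=C1c2c(cccc2)C([N:6]1[OH:5])=O`. Read left to right, the step is a hydrogen atom transfer to the phthalimide N-oxyl radical. The substrate holds a five-membered lactone ring, and the acyl chain of its amide carries a cyclopentene ring. C4 is the lactone ring carbon that bears H4, the amide nitrogen and the lactone carbonyl carbon. In the phthalimide oxyl, O5 is bonded to N6, and N6 stands between two carbonyl groups. Across the arrow the C4-H4 bond breaks and the H4-O5 bond forms.

The forecaster saw the structures, the changing bonds, the method and the questions, but no number. The forecaster reasoned that the amide nitrogen would donate its lone pair and the lactone carbonyl would accept, so the radical at C4 should be stabilised from both sides. That should make the C4-H4 bond unusually weak. The forecaster judged the new H4-O5 bond to be only moderately strong, because it expected the oxyl radical to be somewhat stabilised itself. The step should then be mildly exothermic or close to thermoneutral. The forecaster expected this stabilisation to be only partly felt at the saddle point. It reasoned that the amide would have to align its lone pair with the breaking bond, and that this would only partly happen. The forecaster also thought that the lactone carbonyl would oppose the polar demand of an electrophilic abstractor, while the amide nitrogen should support it. These effects should roughly offset, and that would leave a barrier typical of a fairly sluggish abstractor. Little translational entropy should be lost, although some soft modes might stiffen. The forecaster expected the zero-point loss of the stretching mode to lower the barrier. A nearly thermoneutral transfer should place the hydrogen nearly central. The forecaster assumed a normal bond from oxygen to hydrogen to be shorter than one from carbon to hydrogen, so the forming bond should be slightly shorter than the breaking one. The slight exothermicity should keep the transition state a little early.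

The zero is the two partners' complex, in gas-phase free energy (1 atm, 298 K, low modes after Grimme). The source of the structures and energies is OrbMol v2 (a neural network potential). The potential mimics ωB97M-V with def2-TZVPD. A small network taught on related steps at the potential's target DFT level corrected each electronic energy. The step faces a 17.4 kcal/mol barrier. The blind guess of 15.0 kcal/mol for the barrier came out 2.4 kcal/mol too low. The calculation also gives a reaction energy that comes to -2.7 kcal/mol from the first minimum to the last, the products lying together as one complex. The breaking bond shows C4-H4 at 1.10 Å at the reactant end of the path and a C4-H4 distance of 1.30 Å at the transition state. The guess of 1.30 Å for C4-H4 proved right to the printed digit. The oxyl group shows N6-O5 measuring 1.25 Å at the start of the path, an N6-O5 distance of 1.32 Å in the transition structure and an N6-O5 distance of 1.36 Å at the path's end. The forming bond has H4-O5 of length 0.98 Å at the product end and an H4-O5 distance of 1.24 Å in the transition state. The forecast of 1.22 Å for H4-O5 ended up 0.02 Å too short. Just one starting conformer and arrangement of the partners was followed. The drawing leaves out a hydrogen bond from the former H4 to a carbonyl oxygen (two bonds from C4), present at the end. The correction enters the electronic energy only, and the thermal terms are the potential's own.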